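`C1CC([C@H:3]2[CH:8]=[CH:7][CH2:5][N:1]=[N:2]2)C1`

Start with what is attached. C3 carries a cyclobutyl group and one hydrogen, C5 is a plain methylene, and each of them holds one end of the nitrogen-nitrogen double bond: C3 is bonded to N2, C5 to N1. Next to C3 sits C8, next to C5 sits C7, and those two share the carbon-carbon double bond. The step as drawn: `C1CC([C@H:3]2[CH:8]=[CH:7][CH2:5][N:1]=[N:2]2)C1>>C1CC(/[CH:3]=[CH:8]\[CH:7]=[CH2:5])C1.[N:2]#[N:1]`.

Walk round the reactant `[CH:7]1=[CH:8][C@H:3](C2CCC2)[N:2]=[N:1][CH2:5]1`: C3, C8, C7, C5, N1, N2, back to C3. That makes six atoms in one ring, with the cyclobutyl group attached as a separate four-membered ring. On the right stand the diene `C=C/C=C\C1CCC1` and dinitrogen `N#N`. So both nitrogens leave as a small molecule, and the four carbons left behind make an open chain.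

Now the bookkeeping. Two bonds break, C3-N2 and C5-N1. N1 and N2 then have each other as their sole partner, and N1-N2 rises to a triple bond. In the carbon chain, C3-C8 rises to a double bond, C7-C5 rises to a double bond, and C8-C7 drops to a single bond. Note for later: nothing here joins two atoms that were apart in the reactant, so one molecule simply becomes two.

Hydrogens stay put: C3, C8 and C7 keep one each, and C5 keeps two. The cyclobutyl ring is a spectator, with none of its bonds changing. The two carbons that let go of nitrogen are different, a substituted carbon at C3 and a methylene at C5. C3 is a stereocentre in the reactant, and in the diene it is a doubly bonded carbon with that stereocentre gone. The new double bond at C3-C8 is drawn cis, with the cyclobutyl group and the vinyl end on the same side.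

How high is the barrier for this ring opening?

No structure was relaxed in a solvent: each number there rests on single points at the gas-phase geometries and is set against the gas phase; energies are electronic, at B3LYP-D3(BJ)/def2-SVP, the barrier counted from the minimum at the reactant end of the path; 0.5 kcal/mol or less counts as about the same. For the loss of dinitrogen from the ring, the calculation finds a barrier of 11.6 kcal/mol in the gas phase. With the conductor-like model, acetonitrile raises the barrier by 2.3 kcal/mol; toluene raises it by 1.2 kcal/mol. With SMD, acetonitrile raises the barrier by 2.9 kcal/mol; toluene raises it by 1.5 kcal/mol. The two continuum models part most for acetonitrile: SMD gives a barrier 0.6 kcal/mol higher than the conductor-like model. By charge is meant the IAO charge. As drawn, the labelled atoms are the carbons C3, C8, C7 and C5 and the nitrogens N1 and N2; at them C3-N2 and C5-N1 break, C3-C8 and C7-C5 rise to double bonds, C8-C7 drops to a single bond, and N1-N2 rises to a triple bond. The labelled atoms bear about as much charge, whatever its sign, at the transition state as at the reactant end of the path. In every 100 steps computed alike whose labelled atoms bear about as much charge, signs aside, at the transition state, acetonitrile in the conductor-like model lowers the barrier in 54, raises it in 13 and leaves it about the same in 33: this step belongs to the 13 with the higher barrier; in SMD acetonitrile raises this step's barrier.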